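A: Start with the reactant and the product as drawn: `C[C@@H:5]1[O:2][CH:6]=[C:8]1C1CC1>>C/[CH:5]=[C:8](\C1CC1)[CH:6]=[O:2]`. On the left, C5 carries a methyl group and one hydrogen, C6 carries one hydrogen, and C8 carries a cyclopropyl group.

B: What joins those atoms?

A: O2 is bonded to C5 and to C6, C6 has a double bond to C8, and C8 has a single bond back to C5. The ring of the reactant has four members, one oxygen and three carbons.

B: And on the right?

A: That ring is gone. O2 is now the aldehyde oxygen on C6, C6 hangs on C8, and C8 has a double bond to C5. The methyl group stays on C5 and the cyclopropyl group stays on C8.

B: Which bond goes, then?

A: O2-C5 breaks. It is the one bond lost outright, and no bond forms between atoms that were apart.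

B: What about the other ring bonds?

A: They change order. O2-C6 rises to a double bond. C8-C5 rises to a double bond. C6-C8 drops to a single bond.

B: Does anything change inside the cyclopropyl group?

A: As drawn, its ring stays whole on both sides, and none of its bonds is among those that change.

B: What becomes of C5?

A: C5 is the one stereocentre of the reactant. In the product it is a doubly bonded carbon, and its methyl group stands on the same side of that double bond as the cyclopropyl group on C8.

B: Are there formal charges anywhere?

A: None. Both structures are neutral, and one molecule gives one isomeric molecule.

B: How high is the barrier to this ring opening?

A: No structure was relaxed in a solvent: each number there rests on single points at the gas-phase geometries and is set against the gas phase; energies are electronic, at B3LYP-D3(BJ)/def2-SVP, the barrier counted from the minimum at the reactant end of the path; 0.5 kcal/mol or less counts as about the same. In the calculation, the ring opening has a barrier of 24.0 kcal/mol in the gas phase.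

B: For acetonitrile, the conductor-like model lowers the barrier by 1.6 kcal/mol; SMD lowers it by 1.2 kcal/mol.

A: For toluene, the conductor-like model lowers the barrier by 0.9 kcal/mol; SMD lowers it by 0.5 kcal/mol: the second counts as about the same as in the gas phase.

B: In the conductor-like model the barrier comes out 0.7 kcal/mol lower in acetonitrile than in toluene.

A: The charges are IAO charges. The labelled atoms are O2, C5, C6 and C8, the ring atoms of the reactant as drawn: O2-C5 breaks, O2-C6 and C8-C5 rise to double bonds, and C6-C8 drops to a single bond.

B: The labelled atoms bear 0.17 e more charge, whatever its sign, at the transition state than at the reactant end of the path.

A: In every 100 steps computed alike whose labelled atoms bear over 0.10 e more charge, signs aside, at the transition state, acetonitrile in the conductor-like model lowers the barrier in 64, raises it in 16 and leaves it about the same in 20: this step belongs to the 64 with the lower barrier; in SMD acetonitrile lowers this step's barrier.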